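Student: Which bonds change when the silicon with two methoxy groups meets the hydrosilane with the tert-butyl group, and how high is the barrier on the way?

Tutor: Good question, and the drawing is the place to start, so let us read it slowly. The step is written as `CO[Si:3]OC.CC(C)(C)[SiH3:4]>>CO[SiH:3](OC)[SiH2:4]C(C)(C)C`. Take the left-hand species: Si3 bears two methoxy groups, each joined through its oxygen, and those are its only two neighbours as drawn. In its partner, Si4 bears a tert-butyl group and three hydrogens, and we will call one of those three H4. Now look across the arrow. Si3 still holds both methoxy groups, and it has two new neighbours, Si4 and the former H4. Si4 keeps the tert-butyl group and two hydrogens, and H4 has left it. So the drawing gives three changes: Si3-Si4 forms, Si3-H4 forms, and Si4-H4 breaks. As drawn, from left to right, this step is an insertion of a silylene into the Si-H bond of a hydrosilane.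

Numbers for Si3-Si4, Si3-H4 and Si4-H4 come from the calculation, and two conventions go in front of them. For the energies, unless something else is named, barriers are counted from the complex of the two partners and given in electronic energy, in the gas phase, at B3LYP-D3(BJ)/def2-SVP. For the bonds, by bond order is meant the Wiberg bond order in the IAO basis.

Now keep your eye on Si3, Si4 and H4, the three atoms that share those bonds. Once 25% of the stretch of the path in which the bonds change lies behind, the electronic energy at B3LYP-D3(BJ)/def2-SVP in the gas phase has come to 10.2 kcal/mol above the complex of the two partners; Si3-Si4 measures 2.91 Å (bond order 0.16), Si3-H4 measures 2.30 Å (0.09), Si4-H4 measures 1.50 Å (0.85).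

Where does the transition state lie? The transition state is reached at 74% of the stretch of the path in which the bonds change. And what do the three bonds look like there? Once 74% of the stretch of the path in which the bonds change lies behind, the electronic energy at B3LYP-D3(BJ)/def2-SVP in the gas phase has come to 27.8 kcal/mol above the complex of the two partners; Si3-Si4 measures 2.38 Å (bond order 0.68), Si3-H4 measures 1.82 Å (0.47), Si4-H4 measures 1.72 Å (0.41).

How high is the barrier, then? The calculation gives a 27.8 kcal/mol barrier at B3LYP-D3(BJ)/def2-SVP in the gas phase, in electronic energy, above the complex of the two partners. Beside it stands a 24.8 kcal/mol barrier at ωB97M-V/def2-TZVP//B3LYP-D3(BJ)/def2-SVP in the gas phase, in electronic energy, above the complex of the two partners.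

Is this transition state early or late? Early or late is judged here by the bond orders: on average the three forming and breaking bonds have come 62% of their way at the transition state (early under 40%, late over 60%), which makes it late; the place on the way, in per cent of the stretch, is a second measure. Along the path the bonds change in one stage.

Now walk on along the path to the next place worth a look. The atoms to watch are still Si3, Si4 and H4, and Si4-H4 is the bond that breaks. Once 99% of the stretch of the path in which the bonds change lies behind, the electronic energy at B3LYP-D3(BJ)/def2-SVP in the gas phase has come to 12.2 kcal/mol above the complex of the two partners; Si3-Si4 measures 2.29 Å (bond order 0.93), Si3-H4 measures 1.57 Å (0.77), Si4-H4 measures 2.28 Å (0.07).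

The path goes on beyond the point at 99% of that stretch: the energy there is still 34.9 kcal/mol above the minimum at the product end of the path. The step has a -22.7 kcal/mol reaction energy at B3LYP-D3(BJ)/def2-SVP in the gas phase, in electronic energy, between the minima at the two ends of the path.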